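The bonds in play are these: `[RhH2+:1]<-1<-2(<-[CH:2](c3c(c(n(CCCC)nc3C)=O)N)=[CH2:4]2)(<-[P:5](C)(CCC[P:6]1(C)C)C)<-[OH]C>>[RhH+:1]<-1(<-[P:5](C)(CCC[P:6]1(C)C)C)(<-[OH]C)[C@@H:2]([CH3:4])c1c(c(=O)n(CCCC)nc1C)N` C4-H1 forms while Rh1-H1 and Rh1-C4 turn into an agostic contact. The step is a hydride shift from a cationic rhodium dihydride to the end carbon of a bound alkene. An arrow marks a ligand atom that lends electrons to the metal, and arrows from neighbouring carbons stand for one side-on hold. The geometries and energies were obtained with a neural network potential, OrbMol v2.

On the left of the drawing the metal carries two hydrogens, and H1 is the one that travels, while its partner stays on Rh1 throughout. The alkene is C2-C4. C4 is the terminal methylene carbon, and C2 bears one hydrogen and a heterocycle. That ring holds two neighbouring nitrogens, one of them with a butyl chain, along with a carbonyl group, an amino group beside the point of attachment, and a methyl group on the carbon beside the unsubstituted nitrogen. In the starting complex Rh1 carries bis(dimethylphosphino)propane and methanol. P5 and P6, each with a pair of methyl groups, form a chelate ring with the metal, and both stay on it, as does the methanol. On the right of the drawing C2 sits on Rh1 by a single bond, C4 has become a methyl group, and the configuration at C2 is fixed.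

Must the alkene turn on the metal before H1 can reach C4? The alkene starts lined up with the bond from Rh1 to H1, so no turn is in the barrier. Does the metal let go of H1 and C4 entirely at the end? At the end H1 and C4 are held by Rh1 in an agostic contact that is not drawn. How long is the new bond along the way?

The distances give the shape at the three points, starting with the travelling hydrogen. Rh1-H1 is 1.58 Å at the outset, 1.63 Å at the top and 1.87 Å at the finish. At the outset Rh1-C4 is 2.28 Å, at the top 2.26 Å, at the finish 2.34 Å. At the top Rh1-C2 is 2.19 Å, at the finish 2.08 Å. C2-C4 passes from 1.38 Å through 1.42 Å at the top to 1.50 Å. Rh1-P5 passes from 2.38 Å through 2.33 Å at the top to 2.24 Å, and Rh1-P6 moves from 2.26 Å through 2.30 Å at the top to 2.36 Å. At the finish C4-H1 measures 1.18 Å. No length is given for C4-H1 in the transition state, where the method is less sure.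

OrbMol v2 imitates ωB97M-V/def2-TZVPD, and a small network taught at that level on similar steps corrected its electronic energies. Does the cation have a partner in the model? The complex carries a single positive charge overall, with no counterion. The zero is the starting form, with gas-phase electronic energy. The path begins with a climb of 4.7 kcal/mol to the saddle point. The path began from a single starting conformer. The step ends 1.0 kcal/mol below its start, and the profile gives a barrier of 5.7 kcal/mol for the way back. Electronic energies include no zero-point energy, and a hydrogen moves in this step. Were other arrangements around the metal tried? Forms with the ligands rearranged were not computed. The earlier and later steps of the cycle were not calculated.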